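What is there to go on before any number? Only the drawn step: `CC(=O)[N-:3][N+:1](C)=[CH2:8].CC(=O)[C:9](C)=[CH2:2]>>CC(=O)[N:3]1[N:1](C)[CH2:8][CH2:2][C@:9]1(C)C(C)=O`. The forecaster reasoned that the bare methylene end C2 was the natural site of attack on the alkene.

As drawn, from left to right, this step is a 1,3-dipolar cycloaddition of an azomethine imine to an alkene. Partner A is `[CH2:8]=[N+:1](C)[N-:3]C(C)=O`, which bears N1, N3 and C8, and partner B is `[CH2:2]=[C:9](C)C(C)=O`, which bears C2 and C9. Two bonds form, C8-C2 and N3-C9, while C8-N1 and C2-C9 each drop to a single bond. The product as drawn holds a five-membered ring. N3 carries an acetyl group, and C9 carries an acetyl group and a methyl group.

What would a reader of these structures make of them? The forecaster argued that the acetyl group on N3 would temper that nitrogen, and it judged C8 to be the exposed end of the dipole. C8-C2 should form between two unencumbered methylene carbons and should be advanced at the saddle point. N3-C9 would have to create a quaternary carbon and should stay long. The forecaster reasoned that this quaternary centre and the lost conjugation in the acylated dipole would cost something in the barrier. The forecaster concluded that the transition state would be central, with substantial bonding in C8-C2 and weak bonding in N3-C9.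

So where do the two forming bonds stand at the saddle point? Take the bond between the two methylene carbons, C8-C2. The calculation gives a C8-C2 distance of 1.53 Å at the product end of the path and a C8-C2 distance of 2.05 Å at the transition state. The forecast of 2.15 Å for C8-C2 is 0.10 Å longer than the calculated value and counts as a hit.

And the bond that must reach the substituted carbon, N3-C9? The optimised structures hold an N3-C9 distance of 1.48 Å at the product end of the path and an N3-C9 distance of 2.54 Å at the transition state. The forecast of 2.45 Å for N3-C9 is 0.09 Å shorter than the calculated value and counts as a hit.

How far has each bond come, then? By bond order is meant the Wiberg bond order in the IAO basis, by charge the IAO charge, at B3LYP-D3(BJ)/def2-SVP. The bond order of C8-C2 at the transition state, 0.44, is larger than that of N3-C9, 0.18. What of the two bonds drawn double in the partners? The saddle point has a C8-N1 bond order of 1.36 at the transition state and a C2-C9 bond order of 1.47. C8-C2 has covered 44% of the way to its product bond order, and N3-C9 has covered 19% of the way to its product bond order. The two forming bonds have made 32% of their change in bond order on average.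

What kind of saddle point is this? The blind forecast that the transition state would be central does not hold: the saddle point is early. How many stages does the path have? The path has a single stage, with a synchronicity of 0.59 at the transition state.

What does it cost to reach this geometry? Here the level is ωB97M-V/def2-TZVP//B3LYP-D3(BJ)/def2-SVP in the gas phase, energies are told in free energy (harmonic, 1 atm) and a barrier is measured from the complex of the two partners, save where something else is named. The transition state computed for this step is the exo one. One way to ask is to split the climb into the bending of each partner and their interaction. The 13.3 kcal/mol of electronic energy to distort partner A, the 10.3 kcal/mol of electronic energy to distort partner B and the electronic interaction energy of -20.4 kcal/mol between them add up to the barrier of 3.2 kcal/mol in electronic energy above the separated molecules at B3LYP-D3(BJ)/def2-SVP in the gas phase. The electronic distortion energy of partner B at B3LYP-D3(BJ)/def2-SVP in the gas phase, 10.3 kcal/mol, is smaller than that of partner A, 13.3 kcal/mol.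

How much does the whole step give back? The step comes with a reaction energy of -28.7 kcal/mol between the minima at the two ends of the path, in free energy (harmonic, 1 atm) at ωB97M-V/def2-TZVP//B3LYP-D3(BJ)/def2-SVP in the gas phase.

One number remains: the climb from the complex. The free-energy profile shows a barrier that comes to 17.9 kcal/mol above the complex of the two partners, in free energy (harmonic, 1 atm) at ωB97M-V/def2-TZVP//B3LYP-D3(BJ)/def2-SVP in the gas phase. The blind forecast of 20.0 kcal/mol for the barrier in free energy (harmonic, 1 atm) above the complex of the two partners at ωB97M-V/def2-TZVP//B3LYP-D3(BJ)/def2-SVP in the gas phase lies 2.1 kcal/mol over the calculated value.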